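`C[C:9]1=[C:2](c2ccc(F)cc2)[CH2:4][S:7](=O)(=O)[CH2:1]1`

Let us start with what has to change. C4-S7 breaks and C1-S7 breaks, and these are the two bonds that hold S7 in the ring. C4-C2 rises to a double bond, C9-C1 rises to a double bond, and C2-C9 drops to a single bond.

We draw the starting material on the board, `C[C:9]1=[C:2](c2ccc(F)cc2)[CH2:4][S:7](=O)(=O)[CH2:1]1`. The ring has five atoms: S7, C1, C9, C2 and C4. C9 carries a methyl group, C2 carries the fluorophenyl group, and S7 carries two oxygens. Sulfur takes both oxygens along when it leaves as `O=S=O`. What remains is the diene `[CH2:1]=[C:9](C)[C:2](=[CH2:4])c1ccc(F)cc1`, in which C2-C9 is the single bond between the two double bonds.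

As drawn, from left to right, this step is a cheletropic loss of sulfur dioxide from a 3-sulfolene to a diene.

The saddle point of this step and the minima on both sides are optimised at B3LYP-D3(BJ)/def2-SVP. Every other level we name is a single point on those geometries. We put three questions on the board. How high is the saddle point above the ring at the geometry's own level? What does each of the other levels give for it? And how far does each of them stand from the geometry's own number?

One convention for the whole board: energies are given in electronic energy at B3LYP-D3(BJ)/def2-SVP in the gas phase, unless something else is named, and a barrier is counted from the reactant at its lowest located minimum.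

For this step, the calculation finds a barrier in electronic energy above the reactant at its lowest located minimum at B3LYP-D3(BJ)/def2-SVP in the gas phase that comes to 20.5 kcal/mol. Next on the board we write a barrier in electronic energy above the reactant at its lowest located minimum at B3LYP/6-31G(d)//B3LYP-D3(BJ)/def2-SVP in the gas phase that comes to 24.8 kcal/mol. Now comes one functional on two basis sets. The first single point of this pair brings a barrier in electronic energy above the reactant at its lowest located minimum at M06-2X/6-311+G(d,p)//B3LYP-D3(BJ)/def2-SVP in the gas phase that comes to 29.2 kcal/mol. The second brings a barrier in electronic energy above the reactant at its lowest located minimum at M06-2X/def2-TZVP//B3LYP-D3(BJ)/def2-SVP in the gas phase that comes to 33.3 kcal/mol. The list closes with a barrier in electronic energy above the reactant at its lowest located minimum at ωB97X-D/def2-SVP//B3LYP-D3(BJ)/def2-SVP in the gas phase that comes to 29.6 kcal/mol.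

Now the two ends of the step, `CC1=C(c2ccc(F)cc2)CS(=O)(=O)C1` against `C=C(C)C(=C)c1ccc(F)cc1` and `O=S=O`. We begin this column with a 10.3 kcal/mol reaction energy in electronic energy between the separate, relaxed molecules of the two sides at B3LYP-D3(BJ)/def2-SVP in the gas phase. Beneath it we write a 7.8 kcal/mol reaction energy in electronic energy between the separate, relaxed molecules of the two sides at B3LYP/6-31G(d)//B3LYP-D3(BJ)/def2-SVP in the gas phase. The pair of basis sets supplies a 15.3 kcal/mol reaction energy in electronic energy between the separate, relaxed molecules of the two sides at M06-2X/6-311+G(d,p)//B3LYP-D3(BJ)/def2-SVP in the gas phase. Its second member supplies an 18.7 kcal/mol reaction energy in electronic energy between the separate, relaxed molecules of the two sides at M06-2X/def2-TZVP//B3LYP-D3(BJ)/def2-SVP in the gas phase. At the foot of the column stands a 14.7 kcal/mol reaction energy in electronic energy between the separate, relaxed molecules of the two sides at ωB97X-D/def2-SVP//B3LYP-D3(BJ)/def2-SVP in the gas phase.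

That leaves our third question, and we return to the barriers, taking the levels in the same order. At the top of the list, going from B3LYP-D3(BJ)/def2-SVP to B3LYP/6-31G(d)//B3LYP-D3(BJ)/def2-SVP, in electronic energy in the gas phase, raises the barrier, counted from the reactant at its lowest located minimum, by 4.2 kcal/mol. For the pair of basis sets, going from B3LYP-D3(BJ)/def2-SVP to M06-2X/6-311+G(d,p)//B3LYP-D3(BJ)/def2-SVP, in electronic energy in the gas phase, raises the barrier, counted from the reactant at its lowest located minimum, by 8.7 kcal/mol. On the second of the pair, going from B3LYP-D3(BJ)/def2-SVP to M06-2X/def2-TZVP//B3LYP-D3(BJ)/def2-SVP, in electronic energy in the gas phase, raises the barrier, counted from the reactant at its lowest located minimum, by 12.8 kcal/mol. And at the end of the list, going from B3LYP-D3(BJ)/def2-SVP to ωB97X-D/def2-SVP//B3LYP-D3(BJ)/def2-SVP, in electronic energy in the gas phase, raises the barrier, counted from the reactant at its lowest located minimum, by 9.1 kcal/mol.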